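Look at the structures as drawn, `CC(C)[C:4](=[S:8])[O:7][c:6]1ccccc1>>CC(C)[C:4]([S:8][c:6]1ccccc1)=[O:7]`, and ask what sits on each reacting atom. C4 carries an isopropyl group, a double bond to S8 and a single bond to O7. O7 links C4 to C6, and C6 is a carbon of a phenyl ring. On the right of the arrow the same ring is bonded to S8, and C4 keeps its isopropyl group. That much is bookkeeping, and it settles what has to change. C6-S8 forms and C6-O7 breaks. In the same step C4-S8 drops to a single bond and O7-C4 rises to a double bond. The step drawn here, read from left to right, is a 1,3 shift of an aryl group from oxygen to sulfur in O-aryl thiono compounds.

The drawing says nothing about height. What has to be known is what the saddle point between these two structures costs, and a sceptic asks a second thing straight away: how much of any such figure belongs to the molecule, and how much to the level that produced it? The saddle point and the minima on both sides were optimised at B3LYP-D3(BJ)/def2-SVP in the gas phase. Every other level here is a single point on those same structures. Unless the sentence names something else, read every energy as electronic energy at B3LYP-D3(BJ)/def2-SVP in the gas phase and every barrier as measured from the reactant at its lowest located minimum.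

So take the single points one at a time and ask what each does to the barrier. Two of them stay in the family of the geometry's own level, each on its own basis set. Going from B3LYP-D3(BJ)/def2-SVP to B3LYP/6-31G(d)//B3LYP-D3(BJ)/def2-SVP, in electronic energy in the gas phase, moves the barrier, counted from the reactant at its lowest located minimum, by 0.2 kcal/mol: the two values count as about the same (this shift includes the effect of dropping the dispersion correction). Does the other basis set change that? Going from B3LYP-D3(BJ)/def2-SVP to B3LYP/def2-SVP//B3LYP-D3(BJ)/def2-SVP, in electronic energy in the gas phase, moves the barrier, counted from the reactant at its lowest located minimum, by 0.4 kcal/mol: the two values count as about the same. Next comes a different functional, again on two basis sets. Going from B3LYP-D3(BJ)/def2-SVP to M06-2X/6-31G(d)//B3LYP-D3(BJ)/def2-SVP, in electronic energy in the gas phase, raises the barrier, counted from the reactant at its lowest located minimum, by 6.1 kcal/mol. What happens on the other basis set? Going from B3LYP-D3(BJ)/def2-SVP to M06-2X/def2-TZVP//B3LYP-D3(BJ)/def2-SVP, in electronic energy in the gas phase, raises the barrier, counted from the reactant at its lowest located minimum, by 4.7 kcal/mol. One level is left, with a third functional. Going from B3LYP-D3(BJ)/def2-SVP to PBE0-D3(BJ)/def2-TZVP//B3LYP-D3(BJ)/def2-SVP, in electronic energy in the gas phase, lowers the barrier, counted from the reactant at its lowest located minimum, by 1.2 kcal/mol.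

Those are differences, and a difference alone cannot tell how high the saddle point stands. What are the values themselves, in the same order of levels? With the saddle point and the minima on both sides kept as optimised at B3LYP-D3(BJ)/def2-SVP, the barrier in electronic energy above the reactant at its lowest located minimum in the gas phase comes to 41.7 kcal/mol at B3LYP-D3(BJ)/def2-SVP, 41.5 kcal/mol at B3LYP/6-31G(d), 42.1 kcal/mol at B3LYP/def2-SVP, 47.8 kcal/mol at M06-2X/6-31G(d), 46.4 kcal/mol at M06-2X/def2-TZVP and 40.5 kcal/mol at PBE0-D3(BJ)/def2-TZVP.

The saddle point is one part of the question. How far does the product lie from the reactant, with the carbon-oxygen double bond now in place and the ring on sulfur, and what does each level make of that gap? Take the levels in the same order. The reference is a reaction energy that comes to -10.0 kcal/mol between the reactant and the product, each at its lowest located minimum, in electronic energy at B3LYP-D3(BJ)/def2-SVP in the gas phase. The first single point gives a reaction energy that comes to -9.1 kcal/mol between the reactant and the product, each at its lowest located minimum, in electronic energy at B3LYP/6-31G(d)//B3LYP-D3(BJ)/def2-SVP in the gas phase. Its partner in the same family yields a reaction energy that comes to -9.5 kcal/mol between the reactant and the product, each at its lowest located minimum, in electronic energy at B3LYP/def2-SVP//B3LYP-D3(BJ)/def2-SVP in the gas phase. Turning to the next functional, one basis set brings a reaction energy that comes to -7.7 kcal/mol between the reactant and the product, each at its lowest located minimum, in electronic energy at M06-2X/6-31G(d)//B3LYP-D3(BJ)/def2-SVP in the gas phase. The other basis set brings a reaction energy that comes to -10.0 kcal/mol between the reactant and the product, each at its lowest located minimum, in electronic energy at M06-2X/def2-TZVP//B3LYP-D3(BJ)/def2-SVP in the gas phase. The remaining level closes the series with a reaction energy that comes to -12.4 kcal/mol between the reactant and the product, each at its lowest located minimum, in electronic energy at PBE0-D3(BJ)/def2-TZVP//B3LYP-D3(BJ)/def2-SVP in the gas phase.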